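Mix these two molecules and there are two ways for them to join. The chain is `[CH:1]#[N+:8][S-:5]`: C1 carries a hydrogen and a triple bond to N8, N8 carries a formal plus charge, and S5 at the other end carries a formal minus charge. The alkene is `CCC[C:6]1=[CH:4]CCC1`. It is a five-membered ring with a propyl chain on one end of its double bond. In the labels, C6 holds the propyl chain and C4 holds a hydrogen.

The chain has two ends, C1 and S5, and the alkene has two ends, C6 and C4, so they can line up in two ways. One way puts the propyl-bearing carbon at carbon: `[CH:1]#[N+:8][S-:5].CCC[C:6]1=[CH:4]CCC1>>CCC[C@:6]12CCC[C@H:4]1[S:5][N:8]=[CH:1]2`. Here C1-C6 forms and S5-C4 forms. Going round the new ring, the atoms are C6, C1, N8, S5 and C4. The other way puts the propyl-bearing carbon at sulfur: `[CH:1]#[N+:8][S-:5].CCC[C:6]1=[CH:4]CCC1>>CCC[C@:6]12CCC[C@H:4]1[CH:1]=[N:8][S:5]2`. Here C1-C4 forms and S5-C6 forms, and the ring runs C6, S5, N8, C1 and C4.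

Each product carries a new five-membered ring fused to the old one. The two products have the same atoms and the same ring sizes, so a molecular formula will not tell them apart. The neighbours of the propyl-bearing atom do tell them apart: C6 ends up with four carbon neighbours on one path, and with three carbons and a sulfur on the other. On both paths the alkene bond C6-C4 drops to a single bond. C1-N8, drawn triple in the chain, is drawn double in both products, and N8 stays joined to C1 and S5 throughout.

That leaves the questions worth asking before anyone orders reagents. How far apart are the reacting atoms at each transition state? How high is each barrier? Do the two barriers separate the paths? Where do the two transition states differ?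

One convention is needed for the atoms. By bond order is meant the Wiberg bond order in the IAO basis, by charge the IAO charge, at B3LYP-D3(BJ)/def2-SVP.

Start with the pairing of C1 with C6 and S5 with C4. Its optimised structure has 2.22 Å for C1-C6 and 2.89 Å for S5-C4 at the transition state of the propyl-bearing carbon at carbon path. Now swap the ends of the chain, and the contacts change partners. The rival structure has 2.20 Å for C1-C4 and 2.99 Å for S5-C6 at the transition state of the propyl-bearing carbon at sulfur path. The transition state is early in both paths.

Now the energies. Barriers are counted from the separated molecules; unless something else is named they are given in electronic energy, in the gas phase, at ωB97M-V/def2-TZVP//B3LYP-D3(BJ)/def2-SVP. Side by side, the barrier in electronic energy above the separated molecules at ωB97M-V/def2-TZVP//B3LYP-D3(BJ)/def2-SVP in the gas phase on the propyl-bearing carbon at carbon path, 9.8 kcal/mol, and that on the propyl-bearing carbon at sulfur path, 9.5 kcal/mol, are about the same. Put as a gap, the barrier in electronic energy above the separated molecules at ωB97M-V/def2-TZVP//B3LYP-D3(BJ)/def2-SVP in the gas phase of the propyl-bearing carbon at sulfur path and that of the propyl-bearing carbon at carbon path lie 0.3 kcal/mol apart, which counts as about the same. On the choice between the two products, the propyl-bearing carbon at sulfur path and the propyl-bearing carbon at carbon path lie too close to name a winner.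

And the finished rings on the two sides of the fork? The reaction energy in electronic energy between the separate, relaxed molecules of the two sides at ωB97M-V/def2-TZVP//B3LYP-D3(BJ)/def2-SVP in the gas phase on the propyl-bearing carbon at carbon path, -54.6 kcal/mol, and that on the propyl-bearing carbon at sulfur path, -54.5 kcal/mol, are about the same.

What differs between the two transition states? Charge is the next thing to look at, one end of the chain at a time. At the carbon end, the charge on C1 at the transition state of the propyl-bearing carbon at carbon path, -0.05 e, and that at the transition state of the propyl-bearing carbon at sulfur path, -0.05 e, are about the same. At the sulfur end, the charge on S5 at the transition state of the propyl-bearing carbon at carbon path, -0.02 e, is more positive than that at the transition state of the propyl-bearing carbon at sulfur path, -0.05 e. The two alkene carbons come next, with C4 with a charge of -0.13 e at the transition state of the propyl-bearing carbon at carbon path and C6 with a charge of -0.01 e. The rival structure has C4 with a charge of -0.18 e at the transition state of the propyl-bearing carbon at sulfur path and C6 with a charge of 0.05 e.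

The same two saddle points have a second pair of barriers: the barrier in electronic energy above the separated molecules at B3LYP-D3(BJ)/def2-SVP in the gas phase on the propyl-bearing carbon at carbon path, 5.1 kcal/mol, and that on the propyl-bearing carbon at sulfur path, 4.3 kcal/mol, are about the same.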